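Right, structures. I start from what is drawn: `Fc1ccccc1[C:8]#[N+:7][S-:9].C1CC1[C:1]#[CH:3]>>Fc1ccccc1-[c:8]1[n:7][s:9][cH:3][c:1]1C1CC1`. On the left, C8 carries a benzene ring with fluorine on the ring carbon next to the attachment point. C8 is triple-bonded to N7. N7 carries the formal plus charge and is joined to S9, which carries the formal minus charge. That gives me a chain of three atoms, C8, N7 and S9, with the aryl group on one end only. The second molecule is a terminal alkyne. C1 carries the cyclopropyl ring, and C3 carries a hydrogen. On the right, C8-C1 is a new bond and S9-C3 is a new bond. So the aryl group stays on C8, beside C1 with its cyclopropyl ring, and C3 keeps its hydrogen beside S9. The new ring in the product has five members.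

As drawn, from left to right, this step is a 1,3-dipolar cycloaddition of a nitrile sulfide to an alkyne.

Now the energy. I have three questions. How high is the saddle point? From which zero do I count it? How much does the number move with the method on the same geometries?

Energies are given in electronic energy at ωB97M-V/def2-TZVP//B3LYP-D3(BJ)/def2-SVP in the gas phase, unless something else is named, and a barrier is counted from the separated molecules. The calculation finds a barrier in electronic energy above the separated molecules at ωB97M-V/def2-TZVP//B3LYP-D3(BJ)/def2-SVP in the gas phase that comes to 11.4 kcal/mol. That is my reference number.

Two partners also meet in a complex, the minimum at the reactant end of the path. That minimum is a starting point of its own. The same saddle point then carries a barrier in electronic energy above the complex of the two partners at ωB97M-V/def2-TZVP//B3LYP-D3(BJ)/def2-SVP in the gas phase that comes to 17.5 kcal/mol. How far apart do the two zeros lie for the method that made the geometries? Counted from the complex of the two partners the barrier in electronic energy at B3LYP-D3(BJ)/def2-SVP in the gas phase is 7.5 kcal/mol higher than counted from the separated molecules. Keep basis-set superposition in mind: with a double-zeta basis, partners that sit close use each other's basis functions, so the complex and the saddle point both come out a few kcal/mol too low relative to the separated molecules.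

I turn to the method now. The geometries stay as they are. The barrier in electronic energy above the separated molecules in the gas phase, always with the saddle point and the minima on both sides as optimised at B3LYP-D3(BJ)/def2-SVP, comes to 7.7 kcal/mol at B3LYP-D3(BJ)/def2-SVP, 12.5 kcal/mol at M06-2X/6-311+G(d,p), 7.3 kcal/mol at PBE0-D3(BJ)/def2-SVP, 10.9 kcal/mol at ωB97X-D/def2-SVP and 11.4 kcal/mol at ωB97M-V/def2-TZVP. I take the shifts one at a time, each measured against the method that made the geometries. Going from B3LYP-D3(BJ)/def2-SVP to M06-2X/6-311+G(d,p)//B3LYP-D3(BJ)/def2-SVP, in electronic energy in the gas phase, raises the barrier, counted from the separated molecules, by 4.7 kcal/mol. Next, going from B3LYP-D3(BJ)/def2-SVP to PBE0-D3(BJ)/def2-SVP//B3LYP-D3(BJ)/def2-SVP, in electronic energy in the gas phase, moves the barrier, counted from the separated molecules, by 0.5 kcal/mol, which counts as about the same. Then, going from B3LYP-D3(BJ)/def2-SVP to ωB97X-D/def2-SVP//B3LYP-D3(BJ)/def2-SVP, in electronic energy in the gas phase, raises the barrier, counted from the separated molecules, by 3.1 kcal/mol.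

Where does the step lead? The step has a -79.6 kcal/mol reaction energy in electronic energy between the minima at the two ends of the path at ωB97M-V/def2-TZVP//B3LYP-D3(BJ)/def2-SVP in the gas phase. The step shows a -70.6 kcal/mol reaction energy in electronic energy between the minima at the two ends of the path at B3LYP-D3(BJ)/def2-SVP in the gas phase.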